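What does it cost to join these two molecules into one ring?

The step as drawn is `FC(F)(F)[C:5]#[N+:2][O-:3].C[C:9](C)=[S:4]>>C[C:9]1(C)[O:3][N:2]=[C:5](C(F)(F)F)[S:4]1`.

As drawn, from left to right, this step is a 1,3-dipolar cycloaddition of a nitrile oxide to a thiocarbonyl group.

Partner A is `[O-:3][N+:2]#[C:5]C(F)(F)F`, which bears N2, O3 and C5, and partner B is `C[C:9](C)=[S:4]`, which bears S4 and C9.

Which bonds have to change? The drawing shows two new bonds, C5-S4 and O3-C9. The product ring holds C9, O3, N2, C5 and S4, five atoms in all. S4-C9 drops to a single bond. C5-N2 is triple on the left of the arrow and double on the right, and the formal charges on N2 and O3 are gone in the product. Partner A carries a trifluoromethyl group on C5, and partner B carries two methyl groups on C9. Those groups sit directly on the atoms that must bond, which leaves several questions open.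

How close have the reacting atoms come at the top of the path? They form a ring of five atoms, with C5-S4 at 2.40 Å and O3-C9 at 2.61 Å at the transition state. In the finished ring the calculation has a C5-S4 distance of 1.76 Å at the product end of the path and an O3-C9 distance of 1.45 Å.

How far has the bonding itself come at that point? The bond orders are of Wiberg's kind, in the IAO basis and the charges are IAO charges, at B3LYP-D3(BJ)/def2-SVP. The optimised structure settles this in bond orders: the bond order of C5-S4 at the transition state, 0.29, is larger than that of O3-C9, 0.14. In terms of progress, C5-S4 has made 27% of its change in bond order at the transition state, and O3-C9 has made 15% of its change in bond order. Along the path O3-C9 lags behind C5-S4. Among the bonds present from the start, the same structure has a bond order of 2.11 for C5-N2 at the transition state and a bond order of 1.64 for S4-C9.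

Where does this point lie between the two ends? The two forming bonds have made 21% of their change in bond order on average, and the saddle point is early. Is there any intermediate on the way? The path runs in one stage.

Which partner gives electrons as the two meet? At the saddle point, partner B has given up 0.10 e of charge at the transition state, and partner A has taken up 0.10 e of charge at the transition state. The frontier orbitals of the separate partners speak to the same question: the gap from the HOMO of partner B to the LUMO of partner A at B3LYP-D3(BJ)/def2-SVP, 4.8 eV, is smaller than the gap from the HOMO of partner A to the LUMO of partner B at B3LYP-D3(BJ)/def2-SVP, 6.5 eV.

How high is the barrier, then? Unless something else is named, an energy here is an electronic energy at ωB97M-V/def2-TZVP on geometries from B3LYP-D3(BJ)/def2-SVP in the gas phase and a barrier is counted from the complex of the two partners. The climb comes out as a 9.8 kcal/mol barrier above the complex of the two partners, in electronic energy at ωB97M-V/def2-TZVP//B3LYP-D3(BJ)/def2-SVP in the gas phase.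

What does it take to bend each partner into its shape at the saddle point? In the calculation, the electronic distortion energy of partner A at B3LYP-D3(BJ)/def2-SVP in the gas phase, 12.1 kcal/mol, is larger than that of partner B, 1.4 kcal/mol. Contact between the bent molecules brings an electronic interaction energy of -12.9 kcal/mol between the two distorted partners at the transition state at B3LYP-D3(BJ)/def2-SVP in the gas phase.

Where does the step end? It ends at the closed ring, with a reaction energy that comes to -48.0 kcal/mol between the minima at the two ends of the path, in electronic energy at ωB97M-V/def2-TZVP//B3LYP-D3(BJ)/def2-SVP in the gas phase.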